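How high is the barrier to the one new bond in this step? The step as drawn is `C1(C)=C[C@@H](NC(c2c(F)cccc2)=O)N(c2nc([c:9]c(CCC)n2)OC[CH:4]=[CH2:5])N1>>[c:9]12[C@@H:4]([CH2:5])COc2nc(nc1CCC)N1NC(=C[C@H]1NC(=O)c1c(F)cccc1)C`. Read left to right, the step is a five-membered ring closure by an aryl radical onto an allyl group.

The reactant holds a six-membered ring with two ring nitrogens. Its radical centre is C9, a ring carbon that bears no hydrogen. One ring neighbour of C9 carries the propyl group, and the other carries the oxygen of the allyl group. That oxygen is linked through a methylene group to C4, the inner carbon of the alkene, and C5 is the terminal carbon. The third substituent on the ring, joined through nitrogen, is drawn unchanged on both sides.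

C4-C9 forms, and as drawn no bond breaks. C5-C4 becomes a single bond. The product holds a new ring containing the oxygen, C4 and C9, and C5 stands outside that ring as a methylene radical centre.

How close do C4 and C9 come at the saddle point, and how far has the alkene bond stretched there? The calculation returns C4-C9 of length 2.28 Å at the saddle point, alongside a C5-C4 distance of 1.35 Å at the saddle. Against these stand a C5-C4 distance of 1.32 Å at the path's start and a C5-C4 distance of 1.48 Å at the product end of the path. The new bond itself has a C4-C9 distance of 1.51 Å at the path's end.

What does this ring closure cost in energy, and what does it release? For the energies, counting starts at the minimum on the reactant side, in gas-phase free energy (Grimme's treatment of low modes, at 298 K and 1 atm). The origin of coordinates and energies is OrbMol v2 (a neural network potential). The closure of the ring has a barrier of 4.5 kcal/mol. The energy balance of the step is a reaction energy that comes to -32.6 kcal/mol from one end of the path to the other. The path began from one starting conformer. The potential imitates ωB97M-V in def2-TZVPD.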